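Let me start with the drawing. I write the amine end as `c1ccc(C[NH2+:4][BH3-:3])cc1`. N4 carries the benzyl group and H4. B3 sits next to N4 and carries H3. The partner of the hydrogen member is `[CH2:7]=[O:5]`, where C7 bears two hydrogens and a double bond to O5. The partner of the methyl member is `C[CH:7]=[O:5]`, where a methyl group takes the place of one hydrogen on C7. That is the one change, and I note its position: directly on C7, an atom that gains a bond.

The step as drawn is `c1ccc(C[NH2+:4][BH3-:3])cc1.[CH2:7]=[O:5]>>c1ccc(C[NH:4][BH2:3])cc1.[CH3:7][OH:5]`. H3 moves from B3 to C7, and H4 moves from N4 to O5. So H3-C7 and H4-O5 form, while H4-N4 and B3-H3 break. C7-O5 drops to a single bond.

What would the methyl group do? The forecaster reasoned that it would push electron density into C7. It reasoned that C7 would then be less receptive to the incoming hydride. The forecaster judged the hydride transfer to be the more demanding half of the process. The methyl group would also stand in the way of the incoming hydride. The forecaster expected the hydrogen member to have the lower barrier. It guessed a size for the gap as well.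

The level is ωB97M-V/def2-TZVP//B3LYP-D3(BJ)/def2-SVP in the gas phase and the energies are given in electronic energy, unless something else is named; a barrier is counted from the separated molecules. As for the two members, the blind forecast that the hydrogen member would have the lower barrier holds: the barrier in electronic energy above the separated molecules at ωB97M-V/def2-TZVP//B3LYP-D3(BJ)/def2-SVP in the gas phase for the hydrogen member, 2.1 kcal/mol, is lower than that for the methyl member, 5.5 kcal/mol. The barrier in electronic energy above the separated molecules at ωB97M-V/def2-TZVP//B3LYP-D3(BJ)/def2-SVP in the gas phase of the methyl member lies 3.4 kcal/mol above that of the hydrogen member. The blind forecast of 2.5 kcal/mol for the gap by which the hydrogen member would lie below the other, both barriers taken in electronic energy above the separated molecules at ωB97M-V/def2-TZVP//B3LYP-D3(BJ)/def2-SVP in the gas phase, came out 0.9 kcal/mol too small, which counts as a hit.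

Now I go to the transition states. Bond orders are Wiberg bond orders in the IAO basis, at B3LYP-D3(BJ)/def2-SVP. The saddle point of the hydrogen member shows lengths of 1.40 Å for H4-O5 and 1.38 Å for H3-C7 and 1.13 Å for H4-N4 and 1.38 Å for B3-H3 at the transition state of the hydrogen member. The saddle point of the methyl member shows lengths of 1.35 Å for H4-O5 and 1.36 Å for H3-C7 and 1.15 Å for H4-N4 and 1.38 Å for B3-H3 at the transition state of the methyl member.

The methyl group sits on C7. The bond to ask about next is H3-C7, and then I go through the others. The two members are about the same in the H3-C7 distance, the H4-N4 distance, the B3-H3 distance, the mean share of their change in bond order that the four forming and breaking bonds have made and the synchronicity, all at the transition state. Now H4-O5, the other forming bond in the ring of moving atoms: H4-O5 at the transition state of the methyl member, 1.35 Å, is shorter than that bond at the transition state of the hydrogen member, 1.40 Å.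

I rank the bonds inside each member. At the transition state of the hydrogen member, H3-C7 is further along than H4-O5, and at the transition state of the hydrogen member, B3-H3 and H3-C7 are about equally far along. H4-O5 and H4-N4 are about equally far along at the transition state of the hydrogen member. I repeat this for the methyl member. At the transition state of the methyl member, H4-O5 is less advanced than H3-C7, and B3-H3 and H3-C7 are about equally far along at the transition state of the methyl member. H4-O5 and H4-N4 are about equally far along at the transition state of the methyl member. I place both saddle points on the path: the transition state is early in both members.

Where does the step end? The reaction energy in electronic energy between the separate, relaxed molecules of the two sides at ωB97M-V/def2-TZVP//B3LYP-D3(BJ)/def2-SVP in the gas phase for the hydrogen member, -26.1 kcal/mol, is lower than that for the methyl member, -20.3 kcal/mol. One last comparison of barriers: the barrier in electronic energy above the separated molecules at B3LYP-D3(BJ)/def2-SVP in the gas phase for the methyl member, -1.5 kcal/mol, is higher than that for the hydrogen member, -5.0 kcal/mol.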